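Bonds to sort out in `COC(=O)[C:1]#[N+:9][S-:2].CS[CH:8]=[CH2:6]>>COC(=O)[C:1]1=[N:9][S:2][C@H:8](SC)[CH2:6]1`: C1-C6 forms and S2-C8 forms. No bond breaks outright. C1-N9 drops to a double bond and C6-C8 drops to a single bond, and that is the whole list of changes.

Start with the left partner, `COC(=O)[C:1]#[N+:9][S-:2]`. Its chain runs C1, N9, S2: C1 is triple-bonded to N9, N9 carries a formal plus charge, and S2 at the end carries a formal minus charge. C1 also bears the methyl ester group. So the chain has two open ends, C1 and S2, with N9 between them.

Now the other partner, `[CH2:6]=[CH:8]SC`. It brings a two-carbon unit: C8 and C6 are joined by a double bond, C6 is the bare methylene end, and C8 carries one hydrogen and the methylthio group.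

Which end goes to which? The product as drawn, `COC(=O)[C:1]1=[N:9][S:2][C@H:8](SC)[CH2:6]1`, shows the pairing: C1 is tied to the methylene carbon C6, and S2 is tied to C8, the carbon with the methylthio group. Walking round the ring gives C1, N9, S2, C8, C6 and back to C1, so the ring has five atoms. Note to self: the product has two sulfur atoms, S2 in the ring and the other one outside it on C8, so keep them apart. C1 still bears the ester group, and C1-N9 is the one double bond of the ring. The nitrogen-sulfur bond is drawn single on both sides of the arrow. C8 is a stereocentre in the product, with hydrogen, the methylthio sulfur, S2 and C6 around it. Both formal charges are gone as drawn, and every atom of the two partners ends up in this one molecule. Both new bonds belong to the same step.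

How high is the saddle point between the paired partners and this ring?

Energies are electronic, at B3LYP-D3(BJ)/def2-SVP; the barrier is counted from the complex of the two partners; each number in a solvent rests on single points at the gas-phase geometries and is set against the gas phase; 0.5 kcal/mol or less counts as about the same. The calculation gives this step a barrier of 7.7 kcal/mol in the gas phase. In acetonitrile the conductor-like model lowers the barrier by 0.9 kcal/mol and SMD lowers it by 0.6 kcal/mol. In toluene the conductor-like model lowers the barrier by 0.5 kcal/mol and SMD leaves it unchanged to the tenth of a kcal/mol: both count as about the same as in the gas phase. In the conductor-like model the barrier comes out about the same in acetonitrile and in toluene: 0.4 kcal/mol apart. Charges are IAO charges. The labelled atoms are C1 and N9 of the triple bond as drawn, S2 at the end of that chain, and C6 and C8 of the double bond as drawn, and the bonds that change at them are C1-C6 and S2-C8, which form, C1-N9, which drops to a double bond, and C6-C8, which drops to a single bond. Signs aside, the labelled atoms bear about as much charge at the transition state as at the reactant end of the path. Of every 100 steps computed alike whose labelled atoms bear about as much charge, signs aside, at the transition state, acetonitrile in the conductor-like model lowers the barrier in 47, leaves it about the same in 35 and raises it in 18: this step is one of the 47 with the lower barrier; in SMD acetonitrile lowers this step's barrier.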